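`F/[CH:9]=[CH:8]/COC/[CH:7]=[CH:2]/[CH:6]=[CH2:4]`

Read as drawn, the reactant carries its one fluorine on C9, and C9 is double-bonded to C8. C8 bears a methylene group of a short chain that runs through an ether oxygen and a second methylene group to C7. C7 is double-bonded to C2, C2 is singly bonded to C6, and C6 is double-bonded to C4, a terminal methylene end. The reaction as drawn is `F/[CH:9]=[CH:8]/COC/[CH:7]=[CH:2]/[CH:6]=[CH2:4]>>F[C@@H:9]1[CH2:4][CH:6]=[CH:2][C@@H:7]2COC[C@H:8]21`. The step drawn here, read from left to right, is an intramolecular Diels-Alder reaction. The reactant `[CH2:4]=[CH:6]/[CH:2]=[CH:7]/COC/[CH:8]=[CH:9]/F` is an open-chain ether that contains no ring, with C7, C2, C6 and C4 as its diene. The product `F[C@@H:9]1[CH2:4][CH:6]=[CH:2][C@@H:7]2COC[C@@H:8]12` is bicyclic: a six-membered carbocycle of C4, C6, C2, C7, C8 and C9 shares the C7-C8 bond with a five-membered ring that contains the oxygen. On the product side, two bonds are new: C4-C9 forms between the methylene end and the fluorine-bearing carbon, and C7-C8 forms between the two carbons that carry the chain. The drawn double bonds of the reactant are gone: C9-C8, C4-C6 and C2-C7 each drops to a single bond. C6-C2 rises to a double bond. In the product as drawn, C7, C8 and C9 are stereocentres, each bearing one hydrogen, and C9 also bears the fluorine. Reaction energies are differences between the reactant and the product, each at its lowest located minimum; one set of geometries, optimised at B3LYP-D3(BJ)/def2-SVP, serves both levels; all energies are electronic energies in the gas phase. This step's reaction energy is -31.2 kcal/mol at B3LYP/def2-SVP and -34.5 kcal/mol at B3LYP-D3(BJ)/def2-SVP; that is a shift of -3.3 kcal/mol. Within the class, over 360 counted steps, the same change of level shifts the reaction energy by -5.7 kcal/mol in the median, by -7.7 kcal/mol to -2.5 kcal/mol in eight of ten; this step, one of those counted, lies inside that span. On a further step of the class, take 5.7 kcal/mol off the value at B3LYP/def2-SVP, and the result estimates its reaction energy at B3LYP-D3(BJ)/def2-SVP, give or take 3.2 kcal/mol, that span's farthest reach from its median; the margin tells how well the one level can stand in for the other in this class, not how accurate either is. This step by the rule: -31.2 kcal/mol less 5.7 kcal/mol comes to -36.9 kcal/mol, against -34.5 kcal/mol at B3LYP-D3(BJ)/def2-SVP, 2.4 kcal/mol away, inside the margin.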